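`[RhH2+:5]<-1<-2(<-[CH:1](CCCCN=C=S)=[CH2:3]1)(<-[P:2](c1ccccc1)(c1ccccc1)CCC[P:4]2(c1ccccc1)c1ccccc1)<-[OH]C`

Next to the metal, Rh5, sit the phosphorus atoms P2 and P4, the oxygen of an alcohol, two hydrogens, one of them H5, and the alkene carbons C1 and C3, and those neighbours are where your question about the moving hydrogen begins.

Here is the whole step: `[RhH2+:5]<-1<-2(<-[CH:1](CCCCN=C=S)=[CH2:3]1)(<-[P:2](c1ccccc1)(c1ccccc1)CCC[P:4]2(c1ccccc1)c1ccccc1)<-[OH]C>>[RhH+:5]<-1(<-[OH]C)([C@@H:1]([CH3:3])CCCCN=C=S)<-[P:2](c2ccccc2)(c2ccccc2)CCC[P:4]1(c1ccccc1)c1ccccc1`. Arrows in the drawing mark ligand atoms that lend electrons to the metal, and neighbouring carbons with arrows are held side-on as one unit. The geometries and energies were obtained with the neural network potential OrbMol v2. At the start Rh5 holds bis(diphenylphosphino)propane and methanol. Look at that chelate first: P2 and P4 each carry a pair of phenyl rings, and a chain of three carbons runs between them, making a ring through the metal. C1 carries a carbon chain that ends in an isothiocyanate group, far from the metal, and C3 is the bare end of the alkene.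

Now read across to the other side of the drawing. What happens here is a hydride shift from a cationic rhodium dihydride to the end carbon of a bound alkene. C3-H5 forms while Rh5-H5 and Rh5-C3 turn into an agostic contact. After the shift, C3 is a methyl end, C1 has a bond to Rh5, and the second hydrogen and the alcohol oxygen still sit on the metal. H5 travels, C3 receives it, and C1 stays on the metal; keep your eye on those atoms as we go.

The drawing leaves a few things open, and you can ask them in turn. Does the cation have a partner in the calculation? The whole carries one positive charge, with no counterion. How many arrangements of the ligands were tried? One arrangement of the ligands was computed. Does the alkene have to turn before H5 can go? The alkene starts lined up with the bond from Rh5 to H5, so no turn is in the barrier. What becomes of H5 and C3 at the metal once the shift is done? At the end H5 and C3 are held by Rh5 in an agostic contact, which the drawing leaves out. And how does the new bond look along the way? No length is given for C3-H5 at the saddle point, where the method is less sure. C3-H5 is 1.19 Å in the final form.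

Now follow the shape through the three points, starting with the atom that travels. In the starting form Rh5-H5 is 1.57 Å, at the top of the barrier 1.63 Å, in the final form 1.86 Å. At the top of the barrier Rh5-C3 comes to 2.25 Å; it is 2.29 Å in the starting form and 2.32 Å in the final form. Turn next to the carbons. C1-C3 runs from 1.37 Å through 1.42 Å at the top of the barrier to 1.49 Å. Rh5-C1 runs from 2.14 Å at the top of the barrier to 2.06 Å in the final form. Then take the chelate, one phosphorus at a time. Rh5-P4 stands at 2.33 Å at the top of the barrier, against 2.39 Å in the starting form and 2.24 Å in the final form. At the top of the barrier Rh5-P2 stands at 2.32 Å; it is 2.26 Å in the starting form and 2.37 Å in the final form.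

Last come the energies. OrbMol v2 aims to copy ωB97M-V/def2-TZVPD, and a small network taught at that level on like steps corrected the electronic energies. Zero-point energy is left out of the electronic energies, while a hydrogen moves in this step. The zero is the starting minimum, in gas-phase electronic energy. The hydrogen crosses an activation barrier of 4.8 kcal/mol. A single initial conformer stands behind the barrier. End minus start is 0.2 kcal/mol, too little to call one the lower.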